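As drawn, `C=C/[CH:4]=[N+:3](\C)[CH2-:6]` bears a vinyl group on C4, a methyl group on N3 and two hydrogens on C6, while `CC[C:9]#[CH:2]` bears an ethyl group on C9 and one hydrogen on C2; the product side is `C=C[C@H:4]1[N:3](C)[CH2:6][C:9](CC)=[CH:2]1`. As drawn, from left to right, this step is a 1,3-dipolar cycloaddition of an azomethine ylide to an alkyne. In the ylide, C4 is joined to N3 by a double bond, N3 carries the formal positive charge and C6 the formal negative charge. In the alkyne, C9 is joined to C2, the end carbon of the chain, by a triple bond. On the product side, two bonds are new: C4-C2 and C6-C9. No bond between labelled atoms is gone. C4-N3 drops to a single bond, and C2-C9 is drawn as a double bond in the product. Both formal charges are absent from the product, in which N3 is a neutral amine nitrogen. The ring drawn there has five members: C4, N3, C6, C9 and C2. C4 has become a stereocentre, with the vinyl group, a hydrogen, N3 and C2 as its four neighbours, and the product is drawn as one configuration at that centre. C9, which bears the ethyl group, is now bonded to C6 as well. Both levels are run on one set of geometries, from B3LYP-D3(BJ)/def2-SVP; all energies are electronic energies in the gas phase; a reaction energy is the difference between the separate, relaxed molecules of the two sides. This step's reaction energy reads -70.5 kcal/mol at B3LYP/def2-SVP and -77.2 kcal/mol at B3LYP-D3(BJ)/def2-SVP: a shift of -6.7 kcal/mol. Within the class, over 482 counted steps, the shift has a median of -7.4 kcal/mol, eight of ten from -9.2 kcal/mol to -6.0 kcal/mol; among those counted, this step lies inside that span. For a further step of this class, take 7.4 kcal/mol off the value at B3LYP/def2-SVP, and the result estimates its reaction energy at B3LYP-D3(BJ)/def2-SVP; the margin is 1.8 kcal/mol, that span's farthest reach from its median; it is the shift's spread that the margin measures: how near either level comes to the true value is another matter. Applied to this step, the rule turns -70.5 kcal/mol into -77.9 kcal/mol (less 7.4 kcal/mol); the value computed at B3LYP-D3(BJ)/def2-SVP is -77.2 kcal/mol, a gap of 0.7 kcal/mol, inside the margin.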